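I start with the ring. Six atoms make it up in `COc1ccc([C:7]2=[C:5](C)[CH2:4][S@:3](=O)[O:2][CH2:6]2)cc1`: C7, C5, C4, S3, O2 and C6. I walk round it. C7 has a double bond to C5. C5 carries a methyl group. C4 is a methylene between C5 and sulfur. S3 bears an oxygen outside the ring and is bonded to O2 inside it. O2 goes on to C6, a second methylene, and C6 closes back to C7.

Now the whole step as drawn: `COc1ccc([C:7]2=[C:5](C)[CH2:4][S@:3](=O)[O:2][CH2:6]2)cc1>>COc1ccc([C:7]([C:5](C)=[CH2:4])=[CH2:6])cc1.O=[S:3]=[O:2]`. Two bonds break, C4-S3 and C6-O2. No bond appears between atoms that were unbonded. Sulfur leaves with both its oxygens as `O=[S:3]=[O:2]`, and the carbons stay behind as the diene `[CH2:4]=[C:5](C)[C:7](=[CH2:6])c1ccc(OC)cc1`. I go through the remaining bonds one at a time. C4-C5 rises to a double bond. C7-C6 rises to a double bond. C5-C7 drops to a single bond. O2-S3 rises to a double bond. C4 and C6 become the two methylene ends of the diene, and C5 and C7 become its inner carbons. At the transition state the reacting atoms form a ring of six. One ring goes in, two molecules come out, and I commit to that for all six members.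

What differs between them? The group on C7, and nothing else. The methyl on C5 stays, and the sulfur and its oxygens stay. C7 is itself a ring atom and one end of a bond that changes. The varied group stands directly on a reacting atom.

I sort the groups by what is drawn. In five members a phenyl ring is attached to C7 through carbon. In the trimethylsiloxy member, `C[C:5]1=[C:7](O[Si](C)(C)C)[CH2:6][O:2][S@:3](=O)[CH2:4]1`, the atom on C7 is oxygen, and silicon is bonded to that oxygen. That is my main division. Inside the phenyl members I sort by place. The 4-methoxyphenyl, 4-(trifluoromethyl)phenyl and 4-fluorophenyl members have their group on the ring carbon across from the attachment point. The 2-methoxyphenyl member, `COc1ccccc1C1=C(C)C[S@](=O)OC1`, has its methoxy group on the ring carbon beside that point. The pentafluorophenyl member, `CC1=C(c2c(F)c(F)c(F)c(F)c2F)CO[S@](=O)C1`, has fluorine on every free ring carbon, both neighbours of the attachment point included.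

That gives me two questions. How high is the climb for each member? And which other quantity changes from member to member along with it? I leave both open and take the energies now.

Unless something else is named, an energy here is an electronic energy at ωB97M-V/def2-TZVP on geometries from B3LYP-D3(BJ)/def2-SVP in the gas phase, and a barrier is counted from the reactant at its lowest located minimum. For the member I drew, the calculation gives a barrier of 23.0 kcal/mol in electronic energy above the reactant at its lowest located minimum at ωB97M-V/def2-TZVP//B3LYP-D3(BJ)/def2-SVP in the gas phase for the 4-methoxyphenyl member. I set the oxygen-linked member beside the one with the neighbouring methoxy group, and the barrier in electronic energy above the reactant at its lowest located minimum at ωB97M-V/def2-TZVP//B3LYP-D3(BJ)/def2-SVP in the gas phase for the trimethylsiloxy member, 24.0 kcal/mol, and that for the 2-methoxyphenyl member, 23.7 kcal/mol, are about the same. Two members with their group across from the attachment point make the next pair: the barrier in electronic energy above the reactant at its lowest located minimum at ωB97M-V/def2-TZVP//B3LYP-D3(BJ)/def2-SVP in the gas phase for the 4-(trifluoromethyl)phenyl member, 23.0 kcal/mol, and that for the 4-fluorophenyl member, 22.8 kcal/mol, are about the same. That leaves one member, with a barrier of 24.9 kcal/mol in electronic energy above the reactant at its lowest located minimum at ωB97M-V/def2-TZVP//B3LYP-D3(BJ)/def2-SVP in the gas phase for the pentafluorophenyl member. The six barriers cover a range of 2.1 kcal/mol between the lowest and the highest value of the barrier in electronic energy above the reactant at its lowest located minimum at ωB97M-V/def2-TZVP//B3LYP-D3(BJ)/def2-SVP in the gas phase in the series.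

The step also has an end point, the separated molecules. For the drawn member that end point comes at a reaction energy for the 4-methoxyphenyl member of 10.8 kcal/mol in electronic energy between the separate, relaxed molecules of the two sides at ωB97M-V/def2-TZVP//B3LYP-D3(BJ)/def2-SVP in the gas phase.

Now I take other quantities one at a time. C4-S3 is a breaking bond, and I can ask its length. How long is it at the transition state in each member? In rising order of the length of C4-S3 at the transition state: the trimethylsiloxy member, 2.19 Å, and the 2-methoxyphenyl member, 2.21 Å, and the 4-(trifluoromethyl)phenyl member, 2.21 Å, and the 4-fluorophenyl member, 2.21 Å, and the 4-methoxyphenyl member, 2.21 Å, about the same; the pentafluorophenyl member, 2.27 Å.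

Charges and bond orders come next. By bond order is meant the Wiberg bond order in the IAO basis, by charge the IAO charge, at B3LYP-D3(BJ)/def2-SVP. C7 carries the varied group. What charge does it hold at the start of the path? In rising order of the charge on C7 at the reactant end of the path: the 4-fluorophenyl member, -0.04 e, and the pentafluorophenyl member, -0.04 e, and the 4-(trifluoromethyl)phenyl member, -0.03 e, and the 4-methoxyphenyl member, -0.03 e, and the 2-methoxyphenyl member, -0.02 e, about the same; the trimethylsiloxy member, 0.17 e. C6 is bonded to C7 and parts from O2 in this step. What charge does C6 hold at the transition state? In rising order of the charge on C6 at the transition state: the trimethylsiloxy member, -0.16 e; the 2-methoxyphenyl member, -0.12 e, and the 4-(trifluoromethyl)phenyl member, -0.12 e, and the 4-fluorophenyl member, -0.12 e, and the 4-methoxyphenyl member, -0.12 e, and the pentafluorophenyl member, -0.12 e, about the same. And S3, the atom that leaves? I look at the oxygen-linked member and the fluorine-covered one, and find a charge of 1.25 e on S3 at the transition state of the trimethylsiloxy member beside a charge of 1.27 e on S3 at the transition state of the pentafluorophenyl member.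

How far have the two breaking bonds come? I take the same oxygen-linked member and the member I drew. On average the two breaking bonds stand at 53% of their change in bond order at the transition state of the trimethylsiloxy member. On average the two breaking bonds stand at 56% of their change in bond order at the transition state of the 4-methoxyphenyl member. Where does the saddle point stand on the path? The transition state is central in all six members.

How evenly do the bonds change? I go through the members in two groups of three. The calculation has a synchronicity of 0.91 at the transition state of the 4-methoxyphenyl member, a synchronicity of 0.88 at the transition state of the trimethylsiloxy member and a synchronicity of 0.88 at the transition state of the 2-methoxyphenyl member. The other three carry a synchronicity of 0.96 at the transition state of the pentafluorophenyl member, a synchronicity of 0.91 at the transition state of the 4-(trifluoromethyl)phenyl member and a synchronicity of 0.90 at the transition state of the 4-fluorophenyl member.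

I return to the charge on C7, with its values in front of me. Does that charge go along with the barrier across the six? Across the series the barrier in electronic energy above the reactant at its lowest located minimum at ωB97M-V/def2-TZVP//B3LYP-D3(BJ)/def2-SVP in the gas phase shows no usable straight-line relation with the charge on C7 at the reactant end of the path.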